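What sits on the reacting atoms in `N#CC[N:1]=[N+:9]=[N-:5].Br[C:2]#[CH:7]>>N#CC[n:1]1[n:9][n:5][c:2](Br)[cH:7]1`: N1 of the azide carries a methylene group, and that methylene carries the cyano group. N9 is the central azide nitrogen, with a formal plus charge, and N5 is the terminal one, with a formal minus charge; neither carries a substituent. On the other partner, C2 carries the bromine and C7 carries a hydrogen, and a triple bond joins the two carbons. The cyano group stays out of the change: its carbon-nitrogen triple bond is drawn the same way on both sides, and the methylene stands between it and N1.

Now the change itself. Two bonds form, N1-C7 and N5-C2, so the three azide nitrogens and the two alkyne carbons close into a ring. The product is a triazole, a five-membered ring of three nitrogens and two carbons. Nothing leaves: every atom of both reactants is still there in the product. Note to self, the labels are easy to swap here, so walk round the ring: N1, N9, N5, C2, C7 and back to N1. The drawn orientation puts the bromine-bearing C2 next to N5 and the hydrogen-bearing C7 next to N1, the nitrogen with the methylene group. C7 therefore stands between the two substituted ring atoms. N9 forms no new bond; it stays between N1 and N5. In the product N9 and N5 carry no substituent, C2 still carries its bromine and C7 still carries its hydrogen.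

How high is the barrier to joining N1 to C7 and N5 to C2?

Energies are electronic, at B3LYP-D3(BJ)/def2-SVP; the barrier is counted from the complex of the two partners; each number in a solvent rests on single points at the gas-phase geometries and is set against the gas phase; 0.5 kcal/mol or less counts as about the same.

For this step the calculation gives a barrier of 19.5 kcal/mol in the gas phase.

Both new bonds end at the alkyne carbons, one at each.

With the conductor-like model, acetonitrile lowers the barrier by 0.5 kcal/mol; toluene lowers it by 0.2 kcal/mol: both count as about the same as in the gas phase.

With SMD, acetonitrile lowers the barrier by 1.5 kcal/mol; toluene lowers it by 1.1 kcal/mol.

For acetonitrile SMD leaves the barrier 1.0 kcal/mol below the conductor-like model's, the larger of the two gaps between the models.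

Charges are IAO charges.

The labelled atoms are N1, N9 and N5 of the azide and C2 and C7 of the alkyne; N1-C7 and N5-C2 form at them, and N1-N9, N9-N5 and C7-C2 go from a double, a double and a triple bond as drawn to ring bonds of the triazole.

Signs aside, the labelled atoms bear 0.25 e less charge at the transition state than at the reactant end of the path.

Take 100 steps computed alike whose labelled atoms bear over 0.10 e less charge, signs aside, at the transition state: acetonitrile in the conductor-like model lowers the barrier in 31 of them, leaves it about the same in 36 and raises it in 33; this step is among the 36 with about the same barrier; in SMD acetonitrile lowers this step's barrier.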